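`C/[CH:6]=[CH:4]\N.[H]/N=[C:2](\C)[NH2:5]`

The bonds to be made and broken lie among C2, C4, N5 and C6 of this reaction: `C/[CH:6]=[CH:4]\N.[H]/N=[C:2](\C)[NH2:5]>>[H]/N=[C:2](\C)[CH:4](N)[CH:6](C)[NH2:5]`. In this step a carbon-carbon bond forms, a carbon-nitrogen bond forms, a carbon-nitrogen bond breaks and a carbon-carbon double bond becomes a single bond; the steps of its class, steps that start from two molecules, taken from a public data set and computed anew, all share this pattern of bonds between the same elements. For the class it counts which bonds change and which of them share an atom, nothing else in the molecules; no member has more than 10 non-hydrogen atoms.

One molecule is an amino-substituted propene. C4 and C6 carry its double bond; C4 bears the amino group and one hydrogen, C6 bears a methyl group and one hydrogen, and as drawn the methyl and amino groups stand on the same side of C4-C6. The other molecule is acetamidine. Its central carbon, C2, carries a methyl group, a doubly bonded imine nitrogen with one hydrogen, and the singly bonded amino nitrogen N5 with its two hydrogens. In this step C2-N5 breaks and N5-C6 forms, which places the amino nitrogen on C6. C2-C4 forms at the carbon that has lost N5, and C4-C6 drops to a single bond. At the saddle point the reacting atoms form a ring of four atoms, running C2, C4, C6, N5. The product is an open chain. C2 now bears the imine nitrogen, its methyl group and C4; C4 bears its amino group, one hydrogen, C2 and C6; C6 bears N5 as an amino group, its methyl group, one hydrogen and C4.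

One level throughout, B3LYP-D3(BJ)/def2-SVP, geometries and harmonic frequencies included; 298.15 K, ideal gases at 1 atm each; in this class two molecules meet at the saddle point; each barrier is taken from the separated molecules. Three terms lead from the electronic barrier to the free energy of activation: zero-point energy, thermal enthalpy, and minus the temperature times the entropy, each as a change. +14.6 kcal/mol: that is the correction of this step, whose barrier is 54.8 kcal/mol in electronic energy and 69.4 kcal/mol in free energy. Taken alone the entropy term amounts to +14.8 kcal/mol; joining two freely moving molecules into one unit at the saddle point trades translation and rotation for vibration. Counted over 210 of the class's steps, the correction has a median of +14.1 kcal/mol; the middle four fifths reach from +12.6 kcal/mol to +15.5 kcal/mol; the step told here lies inside that range. A margin of 1.5 kcal/mol around the electronic barrier plus 14.1 kcal/mol took in at least four in five of these steps: keep it for a further step. Checked on this step itself: 68.9 kcal/mol from the rule, 69.4 kcal/mol from the calculation, a distance of 0.5 kcal/mol, inside the margin.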